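The forecaster could see the two structures and the bonds that change, along with the level and the medium. It could see no number of the calculation: no energy, no distance, no bond order. The step as drawn is `COC(=O)[c:9]1c(=O)o[cH:3][cH:5][cH:4]1.FC(F)(F)C(F)(F)[CH:8]=[CH2:6]>>COC(=O)[C@@:9]12C(=O)O[C@@H:3]([CH:5]=[CH:4]1)[C@H:8](C(F)(F)C(F)(F)F)[CH2:6]2`.

As drawn, from left to right, this step is a Diels-Alder reaction of a 2-pyrone with an alkene.

Partner A is `COC(=O)[c:9]1[cH:4][cH:5][cH:3]oc1=O`, which bears C3, C4, C5 and C9, and partner B is `[CH2:6]=[CH:8]C(F)(F)C(F)(F)F`, which bears C6 and C8.

What do the drawings show? Partner A is a six-membered ring of five carbons and one oxygen. C9 carries the ester group and is bonded to the lactone carbonyl carbon, while C3 is the ring carbon bonded to the ring oxygen. C4 and C5 lie between them. In partner B, C8 carries the pentafluoroethyl group and C6 is the methylene end. Two bonds form, C9-C6 and C3-C8, and the ring oxygen stays in the lactone bridge of the bicyclic product. C4-C5 rises to a double bond. C9-C4, C5-C3 and C6-C8 drop to single bonds.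

How high should the barrier be? The forecaster reasoned that partner A would be an electron-poor diene, deactivated by the lactone carbonyl and by the ester group. It reasoned that partner B would be electron-poor too, since the perfluoroalkyl group should withdraw by induction and offer no conjugation. The forecaster judged that neither a normal nor an inverse polarization would be strong. It expected the ring to give up a stabilisation of its own on reaction. The forecaster argued that the missing donor-acceptor pairing should push the barrier up as well. It reasoned that uniting two molecules would add an entropic penalty on top.

How long should the two forming bonds be at the transition state? The forecaster thought that the pentafluoroethyl group on C8 would keep C3-C8 the longer of the two. It reasoned that the new quaternary centre at C9 would be offset by the small methylene partner. C9-C6 was thought to be somewhat the shorter bond.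

Where on the path should the transition state stand? The forecaster pictured both bonds away from their final lengths yet well past van der Waals contact. It pictured the ring partly pyramidalized. From this the forecaster inferred that the transition state would lie midway along the path.

Now the calculation, and the energy. Energies are given in free energy (harmonic, 1 M) at ωB97M-V/def2-TZVP//B3LYP-D3(BJ)/def2-SVP in the gas phase, unless something else is named, and a barrier is counted from the separated molecules. In the calculation, the barrier in free energy (harmonic, 1 M) above the separated molecules in the gas phase, always with the saddle point and the minima on both sides as optimised at B3LYP-D3(BJ)/def2-SVP, comes to 27.9 kcal/mol at B3LYP-D3(BJ)/def2-SVP, 34.4 kcal/mol at B3LYP-D3(BJ)/def2-TZVP, 33.8 kcal/mol at M06-2X/def2-TZVP, 30.7 kcal/mol at PBE0-D3(BJ)/def2-TZVP and 33.5 kcal/mol at ωB97M-V/def2-TZVP. The blind forecast of 31.0 kcal/mol for the barrier in free energy (harmonic, 1 M) above the separated molecules at ωB97M-V/def2-TZVP//B3LYP-D3(BJ)/def2-SVP in the gas phase came out 2.5 kcal/mol too low. The step as a whole carries a reaction energy in free energy (harmonic, 1 M) between the separate, relaxed molecules of the two sides at ωB97M-V/def2-TZVP//B3LYP-D3(BJ)/def2-SVP in the gas phase that comes to -13.7 kcal/mol.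

Next come the distances across the two forming bonds. The optimised structure has a C9-C6 distance of 2.22 Å at the transition state. The forecast of 2.20 Å for C9-C6 came out 0.02 Å too short, which counts as a hit. On the side of the ring oxygen stands a C3-C8 distance of 2.19 Å. The forecast of 2.32 Å for C3-C8 came out 0.13 Å too long, which counts as a hit. For comparison, the finished bonds come to a C9-C6 distance of 1.56 Å at the product end of the path and a C3-C8 distance of 1.55 Å.

The remaining question is where the transition state stands on the path. The bond orders are of Wiberg's kind, in the IAO basis and the charges are IAO charges, at B3LYP-D3(BJ)/def2-SVP. The two forming bonds carry a bond order of 0.37 for C9-C6 at the transition state and a bond order of 0.38 for C3-C8. The ring bonds of partner A show a bond order of 1.52 for C4-C5, a bond order of 1.30 for C9-C4 and a bond order of 1.32 for C5-C3. The alkene bond of partner B has a bond order of 1.45 for C6-C8. The path runs in one stage. As for the two new bonds, C9-C6 stands at 39% of its change in bond order at the transition state, and C3-C8 stands at 40% of its change in bond order. On the pairing of the two, at the transition state, C3-C8 and C9-C6 are about equally far along. The two forming bonds have made 40% of their change in bond order on average at the transition state. The blind forecast that the transition state would be central does not hold: this is an early transition state.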